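`COC(OC)[C:9]1=[CH:4][C:6](=O)[C@H:3]1C>>COC(OC)/[C:9]([CH:4]=[C:6]=O)=[CH:3]\C`

`C[C@@H:3]1[C:6](=O)[CH:4]=[C:9]1c1cccnc1>>C/[CH:3]=[C:9](\c1cccnc1)[CH:4]=[C:6]=O`

The two reactions shown share their class: either one, taken from left to right as drawn, is an electrocyclic ring opening of a cyclobutenone to a vinylketene.

The dimethoxymethyl member and the 3-pyridyl member share one skeleton on the left-hand side: a four-membered ring, the cyclobutenone, with a methyl group on one ring carbon. In that ring, C6 bears the carbonyl oxygen and is bonded to C3 and C4. C3 bears the methyl group and one hydrogen, C4 bears one hydrogen, and C4-C9 is the ring double bond. C9 closes the ring through its bond to C3. On the right-hand side of each reaction stands the open-chain vinylketene. The same changes separate the two sides in both members. The C6-C3 bond breaks, which opens the four-membered ring. C6-C4 rises to a double bond, and C4 and C6 now form the ketene unit with the oxygen on C6. C9-C3 rises to a double bond, and C4-C9 drops to a single bond. One group is changed from one member to the other: the dimethoxymethyl member carries a dimethoxymethyl group on C9, and the 3-pyridyl member carries a 3-pyridyl group there. On each side of both reactions, that group sits directly on C9, an atom whose bonds change.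

Two reaction energies within 1.0 kcal/mol of each other are too close to call; otherwise the more negative one is named as the lower; structures are not part of the comparison: reactants and products are those of B3LYP-D3(BJ)/def2-SVP, and so are the harmonic frequencies; a reaction energy is, for both members, the difference between the reactant and the product, each at its lowest located minimum, left-hand side subtracted from right-hand side; the level B3LYP-D3(BJ)/def2-SVP and the gas phase are common to the four reaction energies; each free energy is that of ideal gases at 1 atm and 298.15 K.

In electronic energy the reaction energy of the dimethoxymethyl member is -3.8 kcal/mol and that of the 3-pyridyl member 0.2 kcal/mol: a difference of 4.0 kcal/mol, and the dimethoxymethyl member lies lower.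

For the reaction energy in free energy the calculation returns -5.4 kcal/mol for the dimethoxymethyl member and -1.6 kcal/mol for the 3-pyridyl member, so that the dimethoxymethyl member lies 3.8 kcal/mol lower.

Run the 3-pyridyl member's reaction forwards and the dimethoxymethyl member's backwards, on paper: the energy of that exchange is the 3-pyridyl member's reaction energy less the dimethoxymethyl member's.

On going from electronic energy to free energy the reaction energy of the dimethoxymethyl member shifts by -1.6 kcal/mol, the one of the 3-pyridyl member by -1.8 kcal/mol; that takes the difference from +4.0 kcal/mol to +3.8 kcal/mol: a change of 0.2 kcal/mol.

For this class the count runs over 275 pairs, which draw on 256 reactions: a reaction energy shifts by 2.0 kcal/mol in the median, a difference by 0.5 kcal/mol (sizes only); eight in ten differences change by 1.0 kcal/mol at most; 198 pairs can be ranked in electronic energy, and in free energy the ranking is unchanged in 188, reversed in none and lost, as too close, in 10; that count includes this pair.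

If a further pair from the class is to be judged, take the difference as it stands in electronic energy and use that value in free energy: eight pairs out of ten stay within 1.0 kcal/mol; of the 198 ranked pairs the ranking survives in 188; the 0.5 kcal/mol of a difference compares with 2.0 kcal/mol for a reaction energy on its own: at least double; the 1.0 kcal/mol reflects how the differences scatter, not how accurate the harmonic treatment is.

This pair's own difference changes by 0.2 kcal/mol between the two settings, within the rule's 1.0 kcal/mol; in electronic energy as in free energy, the lower reaction energy belongs to the dimethoxymethyl member.

How often such an estimate holds was counted on some computed cases of the class; for further cases it may hold less often.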